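`O[CH:1]=[O:5].N/[N:6]=[CH:9]/N`

Two new bonds have to be made here: C9-C1 forms and N6-O5 forms. No bond is cut outright. The partners are `O[CH:1]=[O:5]`, formic acid, and `N/[N:6]=[CH:9]/N`, a chain in which N6 is doubly bonded to C9, with an amino group on each of these two atoms. In the acid, C1 carries a hydroxyl group and is doubly bonded to O5.

Read the drawn structures forward. The carbon of the acid joins the carbon of the chain, and the carbonyl oxygen joins the nitrogen. As the drawn product `N[N:6]1[O:5][CH:1](O)[CH:9]1N` has it, C9-N6 drops to a single bond, and C1-O5 drops to a single bond as well. The product is a ring of four members, in the sequence N6, O5, C1, C9, with the hydroxyl group still on C1 and the two amino groups still on N6 and C9. At the saddle point the reacting atoms form a ring of four atoms too.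

For somebody who wants to make this ring, the practical questions are plain ones. How high is the barrier for pressing two double bonds side by side like this? And how far does the answer depend on the level at which the energy is evaluated? The saddle point and the minima on both sides of it were optimised at B3LYP-D3(BJ)/def2-SVP in the gas phase; each other level is a single-point energy on those structures.

A convention comes before any energy: energies are given in electronic energy at B3LYP-D3(BJ)/def2-SVP in the gas phase, unless something else is named, and a barrier is counted from the separated molecules.

Now the barriers. In the calculation, on the geometries optimised at B3LYP-D3(BJ)/def2-SVP, the saddle point's and those of the minima on both sides, the barrier in electronic energy above the separated molecules in the gas phase comes to 59.4 kcal/mol at B3LYP-D3(BJ)/def2-SVP, 63.8 kcal/mol at B3LYP/def2-SVP, 64.5 kcal/mol at M06-2X/def2-TZVP and 62.4 kcal/mol at ωB97M-V/def2-TZVP.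

What is the part of the dispersion correction in the number of the geometry's own level? The pair of values with and without the correction speaks to that: at B3LYP-D3(BJ)/def2-SVP, in electronic energy, the D3(BJ) dispersion term lowers the barrier, counted from the separated molecules, by 4.4 kcal/mol.

Next come the two levels with another functional and another basis set, each placed against the geometry's own level. For this saddle point, set against B3LYP-D3(BJ)/def2-SVP, M06-2X/def2-TZVP//B3LYP-D3(BJ)/def2-SVP raises the barrier, counted from the separated molecules, by 5.1 kcal/mol, both in electronic energy in the gas phase.

For the remaining level, set against B3LYP-D3(BJ)/def2-SVP, ωB97M-V/def2-TZVP//B3LYP-D3(BJ)/def2-SVP raises the barrier, counted from the separated molecules, by 3.0 kcal/mol, both in electronic energy in the gas phase.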